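How far apart are the two reaction energies of this step, `[CH:3]#[N+:2][CH2-:9].COC(=O)[C:7](CO)=[CH2:6]>>COC(=O)[C@@:7]1(CO)[CH:3]=[N:2][CH2:9][CH2:6]1`, and in which direction?

Start with what sits at the reacting atoms. C7 bears a methyl ester group and a hydroxymethyl group, C6 is the methylene end of the double bond C7-C6, C3 carries one hydrogen, and C9 is a methylene carbon.

As drawn, from left to right, this step is a 1,3-dipolar cycloaddition of a nitrile ylide to an alkene.

The left side holds two molecules. The nitrile ylide `[CH:3]#[N+:2][CH2-:9]` is a chain of three heavy atoms, C3, N2 and C9, with a triple bond from C3 to N2, a formal positive charge on N2 and a formal negative charge on C9. The alkene `[CH2:6]=[C:7](CO)C(=O)OC` is the second molecule. The right side holds one molecule, `COC(=O)[C@@:7]1(CO)[CH:3]=[N:2][CH2:9][CH2:6]1`, with a ring of five atoms: C7, C3, N2, C9 and C6.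

Two bonds form. C3-C7 puts the triply bonded end of the ylide on the carbon that bears the ester group, and C9-C6 puts the methylene carbon of the ylide on the methylene end of the alkene. The double bond C7-C6 drops to a single bond. The carbon-nitrogen triple bond of the ylide stands as a carbon-nitrogen double bond in the ring, and the product carries neither formal charge. C7 is a stereocentre in the product, drawn with one configuration.

For both reaction energies the reactant side's energy is taken off the product side's: a difference between the separate, relaxed molecules of the two sides; energies, geometries and harmonic frequencies alike come from B3LYP-D3(BJ)/def2-SVP, gas phase; in this class two molecules become one; each species counts as an ideal gas at 1 atm, 298.15 K. The correction of this step is +19.2 kcal/mol: its reaction energy is -70.4 kcal/mol in electronic energy and -51.2 kcal/mol in free energy. By itself the entropy term is +14.5 kcal/mol: of two molecules' translation and rotation only one molecule's is left in the product; the rest of the correction, +4.7 kcal/mol, is zero-point energy and thermal enthalpy. Over all 22,021 computed steps in which two molecules become one, whatever their class, none larger than 28 non-hydrogen atoms, the middle one of the corrections is +18.1 kcal/mol; four in five stay between +16.1 kcal/mol and +19.7 kcal/mol; so a step of no known class is estimated by its electronic reaction energy plus 18.1 kcal/mol, with 2.0 kcal/mol as the margin. The margin is too narrow for some kinds of joining, though, whose correction is only about 15 kcal/mol. In this class by itself 262 steps are counted: a median correction of +19.4 kcal/mol, with four in five from +18.3 kcal/mol to +20.3 kcal/mol; the step told here stands inside that range. The class's rule gives a further step's reaction energy in free energy as its electronic reaction energy plus 19.4 kcal/mol, give or take 1.1 kcal/mol, that range's farthest reach from its median; both margins are on the correction between the two kinds of energy, neither on the level's own error. The coarser rule, worked on this step, gives -52.3 kcal/mol where the calculation has -51.2 kcal/mol: 1.1 kcal/mol apart, inside the coarser rule's margin of 2.0 kcal/mol. By the class's median, -70.4 kcal/mol plus 19.4 kcal/mol, the estimate for this step is -51.0 kcal/mol: a gap of 0.2 kcal/mol to the computed -51.2 kcal/mol, inside the class's margin of 1.1 kcal/mol; of the two the class's rule lands nearer.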